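Read off `N#CC[N:4]=[N+:1]=[N-:6].CCO[C:9]#[CH:8]>>CCO[c:9]1[n:6][n:1][n:4](CC#N)[cH:8]1`, the bonds to be made are N4-C8 and N6-C9, and no bond is broken outright. As drawn, from left to right, this step is a 1,3-dipolar cycloaddition of an azide to an alkyne. The azide carries a chain of three nitrogens on a methylene carbon, and that carbon also bears a cyano group. N4 is the nitrogen bonded to the methylene carbon, N1 is the middle nitrogen with the formal plus charge, and N6 is the end nitrogen with the formal minus charge. The alkyne has the triple bond C8-C9 at the end of its chain. C9 bears the oxygen of an ethoxy group, and C8 is the terminal carbon and bears one hydrogen. As drawn, the two ends of the azide chain join the two alkyne carbons. N4, the nitrogen with the substituent, bonds to C8, the carbon with the hydrogen. N6, the bare end of the chain, bonds to C9, the carbon with the oxygen. N1 takes on no new partner, and the cyano group and the ethyl group take no part in the bonds that change. N1-N6 is drawn double in the azide and C8-C9 triple in the alkyne, and in the product both are bonds of the new ring. What is new in the product is a five-membered ring of N4, N1, N6, C9 and C8, with three nitrogens in a row; N4 now bears the cyanomethyl group, C9 the ethoxy group and C8 its hydrogen.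

Gas phase, electronic energies, barriers from the separated molecules; the geometries come from B3LYP-D3(BJ)/def2-SVP. This step's barrier reads 23.5 kcal/mol at M06-2X/def2-TZVP and 20.9 kcal/mol at ωB97M-V/def2-TZVP, a move by -2.6 kcal/mol. Eight of ten of the 131 steps of its class computed alike show a move between -3.2 kcal/mol and -2.3 kcal/mol, with a median of -2.7 kcal/mol: this step lies inside that span. In eight of ten or more of these steps the class's median, added to the barrier at M06-2X/def2-TZVP, gave the barrier at ωB97M-V/def2-TZVP to within 0.5 kcal/mol: on a next step of the class computed alike allow for that much. On this step itself 23.5 kcal/mol with the median added gives 20.8 kcal/mol, 0.1 kcal/mol from the 20.9 kcal/mol at ωB97M-V/def2-TZVP: within that allowance; with nothing added the two barriers lie 2.6 kcal/mol apart; this step is one of the 131 steps counted.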